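`C[N+:10](=[CH2:7])[CH-:8][C:1](C#N)=[C:3](C)[CH3:2]`

A: The bonds to make and break are H2-C7, which forms, and H2-C2, which breaks, in the reaction `C[N+:10](=[CH2:7])[CH-:8][C:1](C#N)=[C:3](C)[CH3:2]>>C[N:10]([CH3:7])/[CH:8]=[C:1](/C#N)[C:3](C)=[CH2:2]`.

B: Place those atoms for me.

A: C2 is a methyl carbon on C3, and C3 also carries a second methyl group. C3 is double-bonded to C1, and C1 bears the cyano group and is joined to C8. C8 carries the formal negative charge and is bonded to N10, which carries the formal positive charge, a methyl group and the double bond to the methylene carbon C7.

B: The chain from C2 to C7 runs through C3, C1, C8 and N10, and H2 starts on C2 and ends on C7.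

A: As drawn, from left to right, this step is a [1,6] shift of hydrogen from a methyl group, cis to the dipole on the far carbon of the vinyl group, to the methylene end of a vinyl azomethine ylide, giving an N-methyl-1-aminodiene.

B: Read the rest off the drawing.

A: C2-C3 rises to a double bond, and C1-C8 rises to a double bond. C3-C1 drops to a single bond, and N10-C7 drops to a single bond. The formal charges on N10 and C8 are gone from the product, `[CH2:2]=[C:3](C)/[C:1](C#N)=[CH:8]\[N:10](C)[CH3:7]`. In it N10 holds two methyl groups, and C7 is now one of them. The cyano group stays on C1, and C3 keeps its other methyl group.

B: On what footing do we count energies and bond orders?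

A: The level is B3LYP-D3(BJ)/def2-SVP in the gas phase, the energies are given in electronic energy and a barrier is counted from the minimum at the reactant end of the path, unless something else is named. The bond orders are of Wiberg's kind, in the IAO basis.

B: Take H2 between C2 and C7.

A: For those three atoms, at 3% of the stretch of the path in which the bonds change, the electronic energy at B3LYP-D3(BJ)/def2-SVP in the gas phase is 1.1 kcal/mol above the minimum at the reactant end of the path, with H2-C7 at 1.96 Å (bond order 0.10), H2-C2 at 1.13 Å (0.84).

B: Where does the transition state lie?

A: 44% of the stretch of the path in which the bonds change lies before the transition state.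

B: And by bond order, what is its position?

A: The two forming and breaking bonds have made 34% of their change in bond order at the transition state, on average: by that measure (under 40% early, over 60% late) it is early; where it lies on the way, in per cent of the stretch, is another measure.

B: How high is the barrier?

A: The climb comes out as a 3.8 kcal/mol barrier in electronic energy above the minimum at the reactant end of the path at B3LYP-D3(BJ)/def2-SVP in the gas phase. Beside it stands a 6.7 kcal/mol barrier in electronic energy above the minimum at the reactant end of the path at ωB97M-V/def2-TZVP//B3LYP-D3(BJ)/def2-SVP in the gas phase. The path has a single stage.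

B: Return to H2, C2 and C7.

A: For those atoms again, at 95% of the stretch of the path in which the bonds change, the electronic energy at B3LYP-D3(BJ)/def2-SVP in the gas phase is 15.9 kcal/mol below the minimum at the reactant end of the path, with H2-C7 at 1.11 Å (bond order 0.88), H2-C2 at 1.94 Å (0.06). From the point at 95% of that stretch the energy has 7.8 kcal/mol yet to fall to the minimum at the product end of the path. The step as a whole has a reaction energy that comes to -23.7 kcal/mol in electronic energy between the minima at the two ends of the path at B3LYP-D3(BJ)/def2-SVP in the gas phase.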